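`[CH:8]#[N+:7][NH-:6].COC(=O)[C:1](NC(C)=O)=[CH2:2]`

On the alkene partner, C1 carries two groups besides its double bond to C2: a methyl ester group and an acetylamino group, which is attached through its nitrogen. C2 is a methylene end with only hydrogens on it. The other partner is a chain of three heavy atoms, C8, N7 and N6, with no substituent beyond one hydrogen on C8 and one on N6. C8 is triply bonded to N7, N7 bears a formal positive charge, and N6 bears a formal negative charge. The reaction as drawn is `[CH:8]#[N+:7][NH-:6].COC(=O)[C:1](NC(C)=O)=[CH2:2]>>COC(=O)[C@:1]1(NC(C)=O)[NH:6][N:7]=[CH:8][CH2:2]1`.

The chain has two ends and the alkene two carbons, so two pairings exist. The drawing takes one of them: C8 bonds to the methylene end C2, and N6 bonds to C1, the carbon with the two groups. Two bonds form, C8-C2 and N6-C1, so chain and alkene close into a ring. Counting round the product ring gives C1, N6, N7, C8, C2 and back to C1, a ring of five atoms. In the product `COC(=O)[C@@:1]1(NC(C)=O)[CH2:2][CH:8]=[N:7][NH:6]1`, C2-C1 is a single bond and C8-N7 is a double bond. No formal charge remains on N6 or N7, and N6 and C8 each keep their hydrogen. C1 now has four different neighbours, N6, C2, the ester carbon and the amide nitrogen, and is a stereocentre. The ester and acetylamino groups stay on C1 throughout. At the saddle point the reacting atoms form a ring of five atoms, and the ester carbonyl group is s-trans to the reacting C2-C1 double bond. How high is that saddle point?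

Energies are electronic, at B3LYP-D3(BJ)/def2-SVP; the barrier is counted from the complex of the two partners; each number in a solvent rests on single points at the gas-phase geometries and is set against the gas phase; 0.5 kcal/mol or less counts as about the same. For this ring closure the calculation gives a barrier of 7.7 kcal/mol in the gas phase. Acetonitrile lowers the barrier by 0.1 kcal/mol in the conductor-like model and lowers it by 0.6 kcal/mol in SMD: the first counts as about the same as in the gas phase. Toluene lowers the barrier by 0.1 kcal/mol in the conductor-like model and lowers it by 0.8 kcal/mol in SMD: the first counts as about the same as in the gas phase. Acetonitrile and toluene leave the barrier about where the other does, 0.0 kcal/mol apart, both in the conductor-like model. The charges are IAO charges. The labelled atoms are C1 and C2 of the alkene and N6, N7 and C8 of the chain; at them C8-C2 and N6-C1 form, C2-C1 drops to a single bond, and C8-N7 drops from a triple to a double bond. The labelled atoms bear 0.20 e less charge, whatever its sign, at the transition state than at the reactant end of the path. Take 100 steps computed alike whose labelled atoms bear over 0.10 e less charge, signs aside, at the transition state: acetonitrile in the conductor-like model lowers the barrier in 30 of them, leaves it about the same in 35 and raises it in 35; this step is among the 35 with about the same barrier; in SMD acetonitrile lowers this step's barrier.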